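`FC(F)(F)[C:2]([CH:6]=[CH2:3])=[O:7].C1[CH:9]=[CH:5]1`

You have to make two new bonds, C3-C9 and O7-C5, in `FC(F)(F)[C:2]([CH:6]=[CH2:3])=[O:7].C1[CH:9]=[CH:5]1>>FC(F)(F)[C:2]1=[CH:6][CH2:3][C@@H:9]2C[C@@H:5]2[O:7]1`. As drawn, from left to right, this step is a hetero-Diels-Alder reaction of a heterodiene with an alkene. What is the heterodiene? It is `[CH2:3]=[CH:6][C:2](=[O:7])C(F)(F)F`, a chain of four atoms O7, C2, C6 and C3, with a double bond between O7 and C2 and another between C6 and C3. C2 carries the trifluoromethyl group, C6 carries one hydrogen, and C3 is a methylene end. And the alkene? It is `[CH:5]1=[CH:9]C1`, cyclopropene, a three-membered ring with a double bond between C9 and C5, each of which carries one hydrogen; the third ring atom is a methylene group bonded to both. What becomes of the double bonds? C2-O7 drops to a single bond, C3-C6 drops to a single bond, and C9-C5 drops to a single bond, while C6-C2 rises to a double bond. What is new in `FC(F)(F)[C:2]1=[CH:6][CH2:3][C@@H:9]2C[C@@H:5]2[O:7]1`? A six-membered ring of O7, C2, C6, C3, C9 and C5 shares C9 and C5 with the three-membered ring; C9 now bears C3, and C5 now bears O7. B3LYP-D3(BJ)/def2-SVP, gas phase, for energies, geometries and harmonic frequencies alike; in this class two molecules meet at the saddle point, and both barriers count from the separated molecules. This step's numbers are for its exo transition state. Vibrations keep half a quantum each even at absolute zero: the zero-point energy; its change on the way to the saddle point goes into the barrier. This step's barrier goes from 6.1 kcal/mol in electronic energy to 7.6 kcal/mol with zero-point energy: by +1.5 kcal/mol. Four in five of 153 counted steps of the class show a correction from +1.4 kcal/mol to +2.0 kcal/mol, median +1.7 kcal/mol; this step's correction lies inside that range. With only the electronic barrier of a further step in hand: add 1.7 kcal/mol, keep 0.3 kcal/mol as margin; at least four of five counted steps lay inside. Applied here the rule yields 7.8 kcal/mol, the calculation 7.6 kcal/mol; that leaves 0.2 kcal/mol, which is inside the margin.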